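`CC(=O)O/[CH:6]=[CH:4]/[CH:1]=[CH:2]/C.FC[CH:3]=[O:9]`

Let us put the two molecules on the board and look at what sits where. On one side we have a chain of four carbons, C6, C4, C1 and C2, drawn with double bonds at C6-C4 and C1-C2. C6 carries the oxygen of an ester group, and C2 carries a methyl group. On the other side we have a small aldehyde: the carbonyl carbon C3 bears a fluoromethyl group, and the carbonyl oxygen is O9. Written out in full, we have `CC(=O)O/[CH:6]=[CH:4]/[CH:1]=[CH:2]/C.FC[CH:3]=[O:9]>>CC(=O)O[C@@H:6]1[CH:4]=[CH:1][C@H:2](C)[O:9][C@@H:3]1CF`.

As drawn, from left to right, this step is a hetero-Diels-Alder reaction of a diene with a heterodienophile.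

We read the changes off the product. C6-C3 forms and C2-O9 forms. C4-C1 rises to a double bond, C6-C4 and C1-C2 each drop to a single bond, and C3-O9 drops to a single bond. We follow the endo path, where the reacting atoms form a ring of six at the transition state.

What should this cost? The forecaster reasoned that the ester oxygen on C6 would push electron density into the diene. It reasoned that the fluoromethyl group on C3 would withdraw density from the carbonyl. The forecaster judged that this polarized pair would face a lower barrier than an unactivated aldehyde. And the whole step? The forecaster reasoned that two pi bonds would give way to two new single bonds. It thought the lost conjugation of the diene would cost some energy. It concluded that the step should release energy overall.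

Before any energy, we fix our terms: here the level is ωB97M-V/def2-TZVP//B3LYP-D3(BJ)/def2-SVP in the gas phase, energies are told in electronic energy and a barrier is measured from the separated molecules, save where something else is named. For the climb to the saddle point, the calculation gives a 20.1 kcal/mol barrier at ωB97M-V/def2-TZVP//B3LYP-D3(BJ)/def2-SVP in the gas phase, in electronic energy, above the separated molecules. The blind forecast of 27.0 kcal/mol for the barrier in electronic energy above the separated molecules at ωB97M-V/def2-TZVP//B3LYP-D3(BJ)/def2-SVP in the gas phase turned out 6.9 kcal/mol too high.

Now we move the zero, and the same saddle point shows a 24.1 kcal/mol barrier at ωB97M-V/def2-TZVP//B3LYP-D3(BJ)/def2-SVP in the gas phase, in electronic energy, above the complex of the two partners. We can ask the same of the level that made the geometries. Counted from the complex of the two partners the barrier in electronic energy at B3LYP-D3(BJ)/def2-SVP in the gas phase is 6.9 kcal/mol higher than counted from the separated molecules. Keep basis-set superposition in mind: with a double-zeta basis, partners that sit close use each other's basis functions, so the complex and the saddle point both come out a few kcal/mol too low relative to the separated molecules.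

Next we hold the geometries still and change only the method. With the saddle point and the minima on both sides kept as optimised at B3LYP-D3(BJ)/def2-SVP, the barrier in electronic energy above the separated molecules in the gas phase comes to 13.6 kcal/mol at B3LYP-D3(BJ)/def2-SVP, 22.9 kcal/mol at B3LYP/6-31G(d), 20.3 kcal/mol at M06-2X/def2-TZVP, 16.9 kcal/mol at PBE0-D3(BJ)/def2-TZVP and 20.1 kcal/mol at ωB97M-V/def2-TZVP. Taking the shifts one at a time, going from B3LYP-D3(BJ)/def2-SVP to B3LYP/6-31G(d)//B3LYP-D3(BJ)/def2-SVP, in electronic energy in the gas phase, raises the barrier, counted from the separated molecules, by 9.3 kcal/mol. Next, going from B3LYP-D3(BJ)/def2-SVP to M06-2X/def2-TZVP//B3LYP-D3(BJ)/def2-SVP, in electronic energy in the gas phase, raises the barrier, counted from the separated molecules, by 6.7 kcal/mol. And going from B3LYP-D3(BJ)/def2-SVP to PBE0-D3(BJ)/def2-TZVP//B3LYP-D3(BJ)/def2-SVP, in electronic energy in the gas phase, raises the barrier, counted from the separated molecules, by 3.3 kcal/mol.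

Now to where the step leads. The step reaches a -31.0 kcal/mol reaction energy at ωB97M-V/def2-TZVP//B3LYP-D3(BJ)/def2-SVP in the gas phase, in electronic energy, between the separate, relaxed molecules of the two sides. On the energy of the whole step, the blind forecast of -17.0 kcal/mol for the reaction energy in electronic energy between the separate, relaxed molecules of the two sides at ωB97M-V/def2-TZVP//B3LYP-D3(BJ)/def2-SVP in the gas phase turned out 14.0 kcal/mol too high. The path closes on a -21.1 kcal/mol reaction energy at ωB97M-V/def2-TZVP//B3LYP-D3(BJ)/def2-SVP in the gas phase, in electronic energy, between the minima at the two ends of the path. The geometry's own method has a -17.2 kcal/mol reaction energy at B3LYP-D3(BJ)/def2-SVP in the gas phase, in electronic energy, between the minima at the two ends of the path.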